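All that could be seen beforehand was the drawing: two small molecules, the bonds that change, the level of theory and the medium. No energy, length or charge from the calculation was in the forecaster's view.

The step drawn here, read from left to right, is a [2+2] cycloaddition of two ketenes to a 4-alkylidene beta-lactone (the diketene type).

Partner A is `C[C:5](Cl)=[C:1]=O`, which bears C1 and C5, and partner B is `CCC(C)=[C:9]=[O:2]`, which bears O2 and C9. In partner A, C5 carries a methyl group and a chlorine and is double-bonded to C1, which also carries an oxygen. In partner B, C9 is double-bonded to O2 and to the carbon that bears the methyl and ethyl groups. Two bonds form, C5-C9 and C1-O2. C5-C1 drops to a single bond, and C9-O2 drops to a single bond. The product is drawn with a four-membered ring. Its alkylidene carbon stays outside that ring.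

The forecaster reasoned that C5 would attack C9 as the nucleophilic end of partner A. It reasoned that O2 would close onto C1. The forecaster thought that the chlorine would make C5 less nucleophilic. It expected the alkyl groups to make C9 less electrophilic. The forecaster concluded that both effects would raise the barrier from the complex of the two partners. The forecaster expected C5-C9 to be the shorter contact at the transition state and C1-O2 to be still long. The forecaster concluded that such distances would place the transition state roughly midway between reactants and product; it pictured that as central.

Now for the structure itself. The optimised saddle point has a single imaginary frequency of 476i cm-1 and C5-C9 measuring 1.99 Å at the transition state. The forecast of 2.10 Å for C5-C9 is 0.11 Å longer than the calculated value and counts as a hit. On the oxygen side, the same structure has C1-O2 measuring 2.21 Å. The forecast of 2.30 Å for C1-O2 is 0.09 Å longer than the calculated value and counts as a hit. The path ends with C5-C9 measuring 1.51 Å at the product end of the path and C1-O2 measuring 1.38 Å.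

Distances are one measure of a bond and electron counts are another; charges are IAO charges and bond orders are Wiberg bond orders in the IAO basis, at B3LYP-D3(BJ)/def2-SVP. The saddle point carries a bond order of 0.41 for C5-C9 at the transition state and a bond order of 0.17 for C1-O2. The two old double bonds show a bond order of 1.29 for C5-C1 and a bond order of 1.53 for C9-O2. C5-C9 has made 41% of its change in bond order, and C1-O2 has made 17% of its change in bond order. On average the two forming bonds stand at 29% of their change in bond order. The blind forecast that the transition state would be central does not hold: the saddle point is early.

Next comes the motion across the saddle point. Of the stretching of the two forming bonds in the imaginary mode, C5-C9 makes up 66%. Along the path C1-O2 lags behind C5-C9, and the path runs in one stage. Charge also passes between the molecules: partner A has given up 0.25 e of charge at the transition state, and partner B has taken up 0.25 e of charge at the transition state.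

That leaves the energies, and a word on how they are counted: energies are given in free energy (low modes after Grimme, 1 M) at ωB97M-V/def2-TZVP//B3LYP-D3(BJ)/def2-SVP in the gas phase, unless something else is named, and a barrier is counted from the complex of the two partners. The price of reshaping the molecules comes up here: the electronic distortion energy of partner A at B3LYP-D3(BJ)/def2-SVP in the gas phase, 13.3 kcal/mol, is smaller than that of partner B, 17.8 kcal/mol. Opposite that cost stands an electronic interaction energy of -13.5 kcal/mol between the two distorted partners at the transition state at B3LYP-D3(BJ)/def2-SVP in the gas phase. Across the whole step, the calculation arrives at a reaction energy in free energy (low modes after Grimme, 1 M) between the minima at the two ends of the path at ωB97M-V/def2-TZVP//B3LYP-D3(BJ)/def2-SVP in the gas phase that comes to -29.4 kcal/mol.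

What remains is the height of the climb that a chemist would have to pay for.

Keeping the structures of the saddle point and of the minima on both sides as B3LYP-D3(BJ)/def2-SVP gave them, the barrier in free energy (low modes after Grimme, 1 M) above the complex of the two partners in the gas phase is 26.5 kcal/mol at B3LYP-D3(BJ)/def2-SVP, 27.2 kcal/mol at B3LYP/6-31G(d), 27.5 kcal/mol at M06-2X/6-31G(d), 24.2 kcal/mol at PBE0-D3(BJ)/def2-SVP and 27.6 kcal/mol at ωB97M-V/def2-TZVP. The blind forecast of 31.0 kcal/mol for the barrier in free energy (low modes after Grimme, 1 M) above the complex of the two partners at ωB97M-V/def2-TZVP//B3LYP-D3(BJ)/def2-SVP in the gas phase lies 3.4 kcal/mol over the calculated value.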